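`C[Si](C)(C)[C:9]1=[CH:3][S:7][C@H:2]1C>>C[Si](C)(C)/[C:9](=[CH:2]\C)[CH:3]=[S:7]`

`COc1ccc([C:9]2=[CH:3][S:7][C@@H:2]2C)cc1>>COc1ccc(/[C:9]([CH:3]=[S:7])=[CH:2]\C)cc1`

As drawn, from left to right, either reaction is a four-electron ring opening of a 2H-thiete.

The single change between the two structures is the group on C9: a trimethylsilyl group in the trimethylsilyl member, a 4-methoxyphenyl group in the 4-methoxyphenyl member. The trimethylsilyl group is attached through its silicon atom, the 4-methoxyphenyl group through the ring carbon para to its methoxy group. Each reactant is a four-membered ring of one sulfur and three carbon atoms, with one double bond in the ring. The ring runs C9, C3, S7, C2 and back to C9, and the double bond lies between C9 and C3. C3 carries a hydrogen; C2 carries a hydrogen and a methyl group. In both reactions S7-C2 breaks and the ring opens. C3-C9 drops to a single bond, C9-C2 rises to a double bond, and S7-C3 rises to a double bond. No bond to C9 breaks or forms, and C9 stands next to C2, an end of the bond that breaks. Each product is an open-chain thioaldehyde: C3 is doubly bonded to S7 and singly bonded to C9, and C9 is doubly bonded to C2, which keeps its methyl group.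

The barriers are given in electronic energy, in the gas phase; no lower barrier is named where the two lie within 1.0 kcal/mol; a barrier means, for both members, the height above the reactant at its lowest located minimum; no structure is optimised anew for either level: the geometries are those of B3LYP-D3(BJ)/def2-SVP. For the trimethylsilyl member the barrier at M06-2X/def2-TZVP is 26.5 kcal/mol, for the 4-methoxyphenyl member it is 27.9 kcal/mol; the gap is 1.4 kcal/mol, and the lower barrier is the trimethylsilyl member's. At ωB97M-V/def2-TZVP the calculation gives 26.4 kcal/mol for the trimethylsilyl member and 27.7 kcal/mol for the 4-methoxyphenyl member, a gap of 1.3 kcal/mol with the trimethylsilyl member as the lower. The change from M06-2X/def2-TZVP to ωB97M-V/def2-TZVP moves the trimethylsilyl member's barrier by -0.1 kcal/mol and the 4-methoxyphenyl member's by -0.2 kcal/mol; the gap between the two, counted as the 4-methoxyphenyl member's barrier less the trimethylsilyl member's, changes from +1.4 kcal/mol to +1.3 kcal/mol, by 0.1 kcal/mol. For the 123 pairs counted in this class, which 100 reactions make up, a gap moves by 0.1 kcal/mol in the median where a barrier moves by 0.2 kcal/mol (sizes alone), and by 0.7 kcal/mol or less in eight pairs of ten; of the 78 pairs whose gap is called at M06-2X/def2-TZVP, the order at ωB97M-V/def2-TZVP is the same in 78, the reverse in none and too close to call in none; the class's count takes in this pair too. Where a further pair of the class comes in, what the gap is at M06-2X/def2-TZVP serves as the estimate at ωB97M-V/def2-TZVP, and eight of ten stay within 0.7 kcal/mol of that; against a gap's 0.1 kcal/mol, a barrier's own median move is 0.2 kcal/mol: twice as much or more; the 0.7 kcal/mol comes from the spread of the gaps' moves and says nothing of the error of either level. Worked on this pair: a move of 0.1 kcal/mol, within the allowance of 0.7 kcal/mol; the order of the two holds, with the trimethylsilyl member the lower at M06-2X/def2-TZVP as at ωB97M-V/def2-TZVP.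

How often such an estimate holds was counted on some computed cases of the class; for further cases it may hold less often.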